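How high is the barrier when a ring swings past its neighbour in these molecules? Before any number, look at the drawings and read each one from the axis outward. Both geometries and energies stem from a neural network potential named OrbMol v2. Each drawing puts a single bond between two rings, with four atoms standing beside that bond, two on each ring. The step, each time, is a biaryl-type turn through the plane. Start and end carry the same bonds, and the whole journey is a turn of the rings about the axis.

Case A comes first: `CCC(=O)N1CCC[C@@H](n2c3nc(Nc4ccc(N5CCN(C)CC5)c(C)c4)ncc3[c:3](C)[c:8](-[c:7]3[cH:4]c(F)cc[c:5]3[Cl:1])[c:2]2=[O:6])C1`. A benzene ring carrying a fluorine atom is attached here to a pyridone ring, and that pyridone is fused to a pyrimidine ring. Away from the axis, the pyridone nitrogen holds a piperidine ring with a propanoyl group on its nitrogen, and the pyrimidine holds an amino link to a benzene ring bearing a methyl group and a methylpiperazine ring. Around C7-C8 of case A, C4 bears a hydrogen, C5 bears a chlorine, C2 bears a carbonyl oxygen and C3 bears a methyl group. At the transition state C5 of case A faces C2 and C4 faces C3. On the edge where C5 of case A faces C2, the closest contact at the transition state is Cl1···O6 at 2.73 Å. The twist of one ring against the other of case A is about 80° in the first minimum, 8° at the transition state and about 85° in the second minimum.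

Case B is next: `CS(=O)(=O)c1cc[c:15](-[c:16]2oc3ccccc3[c:13](=[O:17])[c:11]2-[c:9]2[cH:12]ccc[c:14]2[CH3:10])cc1`. Here C9-C11 joins a benzene ring to the pyranone ring of a chromone, whose ring oxygen sits on C16. Farther out, C15 belongs to a benzene ring with a methylsulfonyl group at its far end. Of the four atoms beside the axis of case B, C14 bears a methyl group, C12 bears a hydrogen, C16 bears an aryl ring and C13 bears a carbonyl oxygen. In the flat form of case B C14 lines up with C13, and C12 with C16. At the transition state, where C14 of case B meets C13, H10···O17 is down to 2.26 Å. The angle between the two ring planes of case B is about 65° in the first minimum, 5° at the saddle and about 65° in the second minimum. A turn about C16-C15 of case B comes with the motion.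

Case C closes the set: `CCS(=O)(=O)c1ccc(Oc2cc[c:22]([Cl:19])[c:18](-[c:24]3[c:20]([CH3:23])on[c:25]3C)[cH:21]2)c(-c2cn(C)c(=O)c3cncn23)c1`. Here C18-C24 joins a benzene ring to an isoxazole ring, in which the ring oxygen sits on C20 and the ring nitrogen on C25. Farther out, an ether oxygen links the benzene ring of C18 to a second benzene ring, which holds an ethylsulfonyl group and a fused pair of rings, an imidazole and a methylated lactam. Of the four atoms beside the axis of case C, C25 bears a methyl group, C20 bears a methyl group, C22 bears a chlorine and C21 bears a hydrogen. At the saddle point C22 of case C faces C20 and C21 faces C25. At the saddle point, where C22 of case C meets C20, Cl19···H23 is down to 2.66 Å. At the saddle point the angle between the two ring planes of case C comes to 2°; it is about 55° in the first minimum and about 60° in the second minimum.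

With all three drawings read, how do the barriers rank? Gas-phase electronic energy is meant, counted from the first minimum. The list opens with a climb of 28.9 kcal/mol to the saddle point for case A. Next stands a 23.8 kcal/mol barrier for case B, and the list ends with a barrier of 12.3 kcal/mol for case C. A single starting conformer stands behind each barrier. The end minus the start of case A comes to 0.0 kcal/mol, and the two count as level. The end of case B lies at 0.0 kcal/mol against the start, which counts as level. The second minimum of case C sits 1.4 kcal/mol above the first. From the lowest barrier to the highest the order is case C, case B, case A. Read that order with the whole drawings in view. These molecules differ in more than the groups next to the axis. The energies have a pedigree of their own. The potential imitates ωB97M-V with def2-TZVPD. The path deserves a word as well. Each molecule has a single located transition state here, and more may exist.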